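In `CS[C@@]1(C)C[C@H:3]2[CH:6]=[CH:9][C@@H:8]1[N:4]=[N:7]2>>CS[C@@]1(C)C[CH:3]=[CH:6][CH:9]=[CH:8]1.[N:7]#[N:4]` two bonds have to break, C3-N7 and N4-C8, and no bond forms between atoms that were apart. The step drawn here, read from left to right, is a retro-Diels-Alder loss of dinitrogen from the bicyclic adduct of an azine and an alkene. The reactant has two bridgehead carbons, C3 and C8, joined by three two-atom bridges: an alkene bridge of C6 and C9, an azo bridge of N4 and N7, and a saturated bridge of a methylene group and a quaternary carbon. Each bridgehead bears one hydrogen. C3 is bonded to N7, C6 and the methylene carbon; C8 is bonded to N4, C9 and the quaternary carbon, which carries a methyl group and a methylthio group. The two nitrogens bear no further substituent and leave as dinitrogen, in which N7-N4 rises to a triple bond. The six-membered carbon ring that remains is a cyclohexadiene: C3-C6 and C8-C9 rise to double bonds, C9-C6 drops to a single bond, and C3 and C8 are now alkene carbons, each bearing one hydrogen. Geometries from B3LYP-D3(BJ)/def2-SVP; on them electronic energies in the gas phase, barriers from the reactant at its lowest located minimum. This step's barrier is 7.9 kcal/mol at M06-2X/def2-TZVP and 9.3 kcal/mol at ωB97M-V/def2-TZVP: it moves by +1.4 kcal/mol. In its class, 376 steps computed alike, the same change comes to +1.3 kcal/mol in the median and to between +1.2 kcal/mol and +1.5 kcal/mol in eight of ten: this step lies inside that span. For a next step of this class computed alike, add the class's median to its barrier at M06-2X/def2-TZVP and allow 0.2 kcal/mol either way for the barrier at ωB97M-V/def2-TZVP: in the class itself that held for eight of ten or more of the steps. This step's own barriers, 7.9 kcal/mol at M06-2X/def2-TZVP and 9.3 kcal/mol at ωB97M-V/def2-TZVP, differ by 1.4 kcal/mol; once the median is added the distance is 0.1 kcal/mol (the sum: 9.2 kcal/mol): within the allowance. The 376 steps counted do not include this step.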